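Start with what sits on the reacting atoms. In `CC(=O)/[CH:1]=[N+:6](/C)[O-:8]` the carbon C1 carries an acetyl group and is double-bonded to N6, which bears a methyl group and the negatively charged oxygen O8. In `O=[N+]([O-])[CH:7]=[CH2:2]` the carbon C7 carries the nitro group and C2 is a plain methylene end. C1-C2 forms and O8-C7 forms, so a ring closes. The product `CC(=O)[C@H:1]1[N:6](C)[O:8][C@H:7]([N+](=O)[O-])[CH2:2]1` is a five-membered ring with the nitro-bearing carbon next to the ring oxygen and the acetyl-bearing carbon next to the ring nitrogen. At the transition state the reacting atoms form a ring of five atoms, in the endo arrangement, with the acetyl carbonyl group s-trans to the C1-N6 double bond.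

What would one say about the energies from the drawings alone? The forecaster reasoned that the acetyl group and the nitro group both pull electrons, so that neither partner would be the ideal complement of the other. It thought, all the same, that the nitro group would polarise the double bond and would steady the charge that gathers on C7. The barrier was therefore expected to be reachable, somewhat above that of a donor-substituted alkene. For the reaction energy the forecaster argued that two pi bonds would be exchanged for two sigma bonds, with some conjugation expected to be given up on both partners.

Now a convention is needed: energies are given in electronic energy at ωB97M-V/def2-TZVP//B3LYP-D3(BJ)/def2-SVP in the gas phase, unless something else is named, and a barrier is counted from the separated molecules. For this saddle point the calculation gives a barrier in electronic energy above the separated molecules at ωB97M-V/def2-TZVP//B3LYP-D3(BJ)/def2-SVP in the gas phase that comes to 8.8 kcal/mol. On the climb, the blind forecast of 13.0 kcal/mol for the barrier in electronic energy above the separated molecules at ωB97M-V/def2-TZVP//B3LYP-D3(BJ)/def2-SVP in the gas phase was 4.2 kcal/mol too high. Across the whole step one finds a reaction energy in electronic energy between the separate, relaxed molecules of the two sides at ωB97M-V/def2-TZVP//B3LYP-D3(BJ)/def2-SVP in the gas phase that comes to -37.0 kcal/mol. The blind forecast of -30.0 kcal/mol for the reaction energy in electronic energy between the separate, relaxed molecules of the two sides at ωB97M-V/def2-TZVP//B3LYP-D3(BJ)/def2-SVP in the gas phase was 7.0 kcal/mol too high.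

That first barrier is only one way of quoting the same saddle point. With zero-point energy included, the computed value is a barrier in electronic energy with zero-point energy above the separated molecules at ωB97M-V/def2-TZVP//B3LYP-D3(BJ)/def2-SVP in the gas phase that comes to 10.0 kcal/mol. The next kind of energy yields a barrier in enthalpy above the separated molecules at ωB97M-V/def2-TZVP//B3LYP-D3(BJ)/def2-SVP in the gas phase that comes to 9.5 kcal/mol. The free energy of activation is the free energy of the transition state minus that of the starting molecules, and it is the quantity that enters a rate. Here it appears as a barrier in free energy (harmonic, 1 atm) above the separated molecules at ωB97M-V/def2-TZVP//B3LYP-D3(BJ)/def2-SVP in the gas phase that comes to 22.4 kcal/mol. Treating the low modes differently leaves a barrier in free energy (low modes after Grimme, 1 atm) above the separated molecules at ωB97M-V/def2-TZVP//B3LYP-D3(BJ)/def2-SVP in the gas phase that comes to 23.3 kcal/mol. Changing the standard state of the harmonic value leads to a barrier in free energy (harmonic, 1 M) above the separated molecules at ωB97M-V/def2-TZVP//B3LYP-D3(BJ)/def2-SVP in the gas phase that comes to 20.5 kcal/mol.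

The method is the next choice: with the saddle point and the minima on both sides kept as optimised at B3LYP-D3(BJ)/def2-SVP, the barrier in electronic energy above the separated molecules in the gas phase comes to 3.5 kcal/mol at B3LYP-D3(BJ)/def2-SVP, 4.2 kcal/mol at M06-2X/6-31G(d), 1.4 kcal/mol at PBE0-D3(BJ)/def2-SVP and 8.8 kcal/mol at ωB97M-V/def2-TZVP. For one of these methods, set against B3LYP-D3(BJ)/def2-SVP, M06-2X/6-31G(d)//B3LYP-D3(BJ)/def2-SVP moves the barrier, counted from the separated molecules, by 0.7 kcal/mol, which counts as about the same, both in electronic energy in the gas phase. For another, set against B3LYP-D3(BJ)/def2-SVP, PBE0-D3(BJ)/def2-SVP//B3LYP-D3(BJ)/def2-SVP lowers the barrier, counted from the separated molecules, by 2.1 kcal/mol, both in electronic energy in the gas phase.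

The surroundings come at the end. In the toluene model, going from the gas phase to the SMD (solvation model based on density) continuum model of toluene at B3LYP-D3(BJ)/def2-SVP, in electronic energy, raises the barrier, counted from the separated molecules, by 1.5 kcal/mol. In the acetonitrile model, going from the gas phase to the SMD (solvation model based on density) continuum model of acetonitrile at B3LYP-D3(BJ)/def2-SVP, in electronic energy, raises the barrier, counted from the separated molecules, by 1.6 kcal/mol.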